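`C/[N+:6]([CH2-:4])=[CH:2]\[C:3](C)=O.Cl[C:9]#[CH:7]>>C[N:6]1[CH2:4][CH:7]=[C:9](Cl)[C@@H:2]1[C:3](C)=O` and `CC(=O)/[CH:2]=[N+:6](\C)[CH2-:4].FC(F)(F)[C:9]#[CH:7]>>CC(=O)[C@@H:2]1[N:6](C)[CH2:4][CH:7]=[C:9]1C(F)(F)F`.

One class holds both reactions shown: taken from left to right as drawn, either one is a 1,3-dipolar cycloaddition of an azomethine ylide to an alkyne.

Same in both: the left-hand side holds the ylide `[CH2-:4]/[N+:6](C)=[CH:2]/[C:3](C)=O`, with its methylene end C4 on N6 and its other reacting carbon C2 double-bonded to N6, and the bonds that appear are also the same. Beside the ylide stands a terminal alkyne, with C7 as the end that bears hydrogen and C9 as the substituted end: `[CH:7]#[C:9]Cl` in the chloro member, `[CH:7]#[C:9]C(F)(F)F` in the trifluoromethyl member. The right-hand side is one molecule each, `C[C:3](=O)[C@H:2]1[C:9](Cl)=[CH:7][CH2:4][N:6]1C` for the chloro member and `CC(=O)[C@H:2]1[C:9](C(F)(F)F)=[CH:7][CH2:4][N:6]1C` for the trifluoromethyl member, with a five-membered ring of N6, C2, C9, C7 and C4. New on that side are the bonds C2-C9 and C4-C7. No bond is gone outright: the triple bond C9-C7 is drawn double in the ring, the double bond from C2 to N6 is drawn single, and the formal charges on C4 and N6 are gone. The one group changed is the group on C9: a chlorine atom in the chloro member, a trifluoromethyl group in the trifluoromethyl member. On both sides it sits directly on C9, an atom whose bonds change.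

Lower means more negative or less positive, and a lower member is named only where the two differ by more than 1.0 kcal/mol; for both members the reaction energy is taken between the separate, relaxed molecules of the two sides, right-hand side less left-hand side; the four reaction energies are electronic energies, computed at B3LYP-D3(BJ)/def2-SVP; structures are not part of the comparison: reactants and products are the gas-phase ones in both media.

In the gas phase the reaction energy of the chloro member is -76.5 kcal/mol and that of the trifluoromethyl member -78.8 kcal/mol: the trifluoromethyl member is lower in reaction energy by 2.3 kcal/mol.

Taken in a conductor-like polarizable continuum model of acetonitrile, the reaction energy is -72.5 kcal/mol in the chloro member's case and -74.9 kcal/mol in the trifluoromethyl member's: the trifluoromethyl member is lower in reaction energy by 2.4 kcal/mol.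

The trifluoromethyl member's reaction energy less the chloro member's equals the energy of an exchange on paper, in which the trifluoromethyl member's reaction runs forwards and the chloro member's backwards.

The step from the gas phase to the conductor-like model of acetonitrile changes the reaction energy of the chloro member by +4.0 kcal/mol and that of the trifluoromethyl member by +3.9 kcal/mol; with its sign, the difference is -2.3 kcal/mol before and -2.4 kcal/mol after the change, 0.1 kcal/mol apart.

For this class the count runs over 545 pairs, which draw on 374 reactions: a pair's difference changes by a median of 0.8 kcal/mol, against 4.2 kcal/mol for a reaction energy alone, both as sizes; in eight pairs out of ten the change is 1.5 kcal/mol or less; ranking is possible in the gas phase for 468 pairs: in the conductor-like model of acetonitrile the ranking comes out the same in 444, opposite in none, too close to call in 24; this pair is part of that count.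

If the pair is a new one of this class, carry the difference in the gas phase over unchanged; eight times out of ten the difference in the conductor-like model of acetonitrile lies within 1.5 kcal/mol of that; the lower member stays the lower in 444 of 468 pairs that can be ranked; the 0.8 kcal/mol of a difference compares with 4.2 kcal/mol for a reaction energy on its own: at least double; the counts compare one setting with the other and give no verdict on the continuum model.

This pair's own difference changes by 0.1 kcal/mol between the two settings, within the rule's 1.5 kcal/mol; and the trifluoromethyl member keeps the lower reaction energy from the gas phase to the conductor-like model of acetonitrile.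

How often such an estimate holds was counted on some computed cases of the class; for further cases it may hold less often.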